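Reading `[H]/N=C(C)/[N+:9](C)=[C-:4]/[H].[CH4:7]>>[H]/N=C(\C)[N:9](C)[CH2:4][CH3:7]`, I see the job at once: C4-H7 forms, C4-C7 forms, and C7-H7 breaks. The steps of its class are taken from two public data sets and computed anew: those in which the same pattern of bonds between the same elements forms, breaks and changes in order.

One partner is `[H]/[C-:4]=[N+:9](C)/C(C)=N/[H]`. Its C4 holds one hydrogen and a negative formal charge, and a double bond joins it to N9, which holds the positive formal charge. N9 also bears a methyl group and the carbon of an imine unit. That carbon has a methyl group of its own and a double bond to a nitrogen that carries one hydrogen. The other partner is methane, `[CH4:7]`, with C7 as its carbon and H7 as the one of its four hydrogens that changes hands.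

C4 is the atom that takes up both new bonds: H7 passes to it from C7, and C7 itself becomes attached to it as well. The methane carbon gives up H7 and keeps its other three hydrogens. C4-N9 drops to a single bond. At the saddle point C4, C7 and H7 form a three-membered ring, and C4-N9 lies outside that ring. The imine unit, the methyl group on N9 and the hydrogen that C4 starts with stand off the list of changing bonds.

The product is `[H]/N=C(\C)[N:9](C)[CH2:4][CH3:7]`, neutral as drawn, with both formal charges gone. C4 now bears two hydrogens, the former H7 among them, and the methyl group built from C7, giving an ethyl group on N9.

Geometries from B3LYP-D3(BJ)/def2-SVP; on them electronic energies in the gas phase, barriers from the separated molecules. -3.7 kcal/mol: by so much this step's barrier moves from B3LYP/def2-SVP, 23.0 kcal/mol, to B3LYP-D3(BJ)/def2-SVP, 19.3 kcal/mol. Its class, 48 steps computed alike, has a median of -4.5 kcal/mol for that change, with eight of ten from -6.2 kcal/mol to -3.6 kcal/mol: this step lies inside that span. What to allow for on a next step of this class computed alike: 1.7 kcal/mol around the barrier at B3LYP/def2-SVP with the class's median added, as in eight of ten or more of these steps. For this step too the sum came within the allowance: 18.5 kcal/mol, 0.8 kcal/mol from its barrier at B3LYP-D3(BJ)/def2-SVP; with nothing added the two barriers lie 3.7 kcal/mol apart; this step is one of the 48 steps counted.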